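Bonds to make and break in `COC(=O)C(C)(C)[c:4]1[n:5][s:6][c:7](=O)[o:3]1>>COC(=O)C(C)(C)[C:4]#[N+:5][S-:6].O=[C:7]=[O:3]`: no new pair of atoms gets joined, and C4-O3 and S6-C7 break. As drawn, from left to right, this step is a loss of carbon dioxide from a 1,3,4-oxathiazol-2-one to a nitrile sulfide. The left side is a single molecule, a five-membered ring running C4, N5, S6, C7, O3 and back to C4. C7 is a ring carbonyl carbon: it holds an unlabelled oxygen by a double bond, and its ring neighbours are S6 and O3. C4 stands between O3 and N5 and carries the one substituent on the ring, a carbon bearing two methyl groups and a methyl ester group. The right side has two molecules, and neither holds a ring. One is the nitrile sulfide, an open chain: the substituent sits on C4, a triple bond joins C4 to N5, and S6 is the terminal atom, bonded to N5 alone. Its formal charges are drawn as plus on N5 and minus on S6. The other is carbon dioxide, where C7 has one double bond to O3 and another to the unlabelled oxygen. The comparison is of electronic energies in the gas phase; the geometries come from B3LYP-D3(BJ)/def2-SVP and stay the same at both levels; a reaction energy is the difference between the separate, relaxed molecules of the two sides. For this step the calculation gives a reaction energy of 17.7 kcal/mol at B3LYP-D3(BJ)/def2-SVP and of 14.0 kcal/mol at B3LYP-D3(BJ)/def2-TZVP; that is a shift of -3.7 kcal/mol. Within the class, over 261 counted steps, the shift has its median at -2.9 kcal/mol; -3.2 kcal/mol to -2.2 kcal/mol holds eight of ten; this step is among those counted and lies under that span. For a further step in this class, take 2.9 kcal/mol off its reaction energy at B3LYP-D3(BJ)/def2-SVP to estimate the one at B3LYP-D3(BJ)/def2-TZVP; the margin is 0.7 kcal/mol, that span's farthest reach from its median; it is the shift's spread that the margin measures: how near either level comes to the true value is another matter. For this step the rule yields 17.7 kcal/mol less 2.9 kcal/mol, that is 14.8 kcal/mol; the value computed at B3LYP-D3(BJ)/def2-TZVP is 14.0 kcal/mol; the difference, 0.8 kcal/mol, is outside the margin.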